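At the reactant end of the path stand two separate molecules. The step as drawn is `[N-:6]=[N+:9]=[O:4].C[C:3](C1CCC1)=[CH2:2]>>C[C@:3]1(C2CCC2)[N:6]=[N:9][O:4][CH2:2]1`. On the left, nitrous oxide is a chain of three atoms: N6 at one end with a formal negative charge, N9 in the middle with a formal positive charge, and O4 at the other end. The alkene has its double bond between C2 and C3. C2 is a methylene end, and C3 bears a methyl group and a cyclobutyl ring. On the right, the two molecules have joined into a five-membered ring. Going round it, the atoms are C3, N6, N9, O4 and C2, and neither N6 nor N9 carries a formal charge any more.

The step drawn here, read from left to right, is a 1,3-dipolar cycloaddition of nitrous oxide to an alkene.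

Two bonds form. O4-C2 joins the oxygen end of the chain to the methylene carbon, and N6-C3 joins the nitrogen end to the carbon with the two substituents. C2-C3 drops to a single bond, and so does O4-N9. N6-N9 is drawn double on both sides.

For the numbers from here on, unless something else is named, an energy here is an electronic energy at B3LYP-D3(BJ)/def2-SVP in the gas phase and a barrier is counted from the complex of the two partners. For the bonds, the charges are IAO charges and the bond orders are of Wiberg's kind, in the IAO basis. The atoms to watch are O4 and C2 on one side, N6 and C3 on the other. Where do these four atoms stand near the start of the stretch in which the bonds change?

Once 3% of the stretch of the path in which the bonds change lies behind, the electronic energy at B3LYP-D3(BJ)/def2-SVP in the gas phase has come to 16.1 kcal/mol above the complex of the two partners; O4-C2 measures 2.44 Å (bond order 0.06), N6-C3 measures 2.44 Å (0.06).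

Where does the transition state lie? The transition state is reached at 45% of the stretch of the path in which the bonds change. What do O4-C2 and N6-C3 measure at that point? Once 45% of the stretch of the path in which the bonds change lies behind, the electronic energy at B3LYP-D3(BJ)/def2-SVP in the gas phase has come to 28.5 kcal/mol above the complex of the two partners; O4-C2 measures 2.06 Å (bond order 0.36), N6-C3 measures 2.04 Å (0.41).

How high is the barrier? The climb comes out in the calculation as a barrier of 28.5 kcal/mol in electronic energy above the complex of the two partners at B3LYP-D3(BJ)/def2-SVP in the gas phase. Right beside it stands a barrier of 32.8 kcal/mol in electronic energy above the complex of the two partners at ωB97M-V/def2-TZVP//B3LYP-D3(BJ)/def2-SVP in the gas phase.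

Is this transition state early, central or late? Early or late is judged here by the bond orders: on average the two forming bonds have come 40% of their way at the transition state (early under 40%, late over 60%), which makes it central; the place on the way, in per cent of the stretch, is a second measure. Along the path the bonds change in one stage.

And at the close of the stretch, what do O4-C2 and N6-C3 measure? Once 98% of the stretch of the path in which the bonds change lies behind, the electronic energy at B3LYP-D3(BJ)/def2-SVP in the gas phase has come to 1.4 kcal/mol above the complex of the two partners; O4-C2 measures 1.53 Å (bond order 0.88), N6-C3 measures 1.58 Å (0.89). The point at 98% of that stretch is not the path's end: its energy stands 5.6 kcal/mol above the minimum at the product end of the path. The calculation finds a reaction energy of -4.2 kcal/mol in electronic energy between the minima at the two ends of the path at B3LYP-D3(BJ)/def2-SVP in the gas phase.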